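`F/[CH:2]=[CH:4]/[CH:3]=[CH2:9].COc1ccccc1[CH:5]=[O:8]`

One thing changes between my two reactions: the aryl group on the aldehyde carbon C5 is 2-methoxyphenyl in one and 2-chlorophenyl in the other. Everything else stays put. I write both out. The 2-methoxyphenyl reaction is `F/[CH:2]=[CH:4]/[CH:3]=[CH2:9].COc1ccccc1[CH:5]=[O:8]>>COc1ccccc1[C@@H:5]1[C@@H:2](F)[CH:4]=[CH:3][CH2:9][O:8]1`. The 2-chlorophenyl reaction is `F/[CH:2]=[CH:4]/[CH:3]=[CH2:9].Clc1ccccc1[CH:5]=[O:8]>>F[C@@H:2]1[CH:4]=[CH:3][CH2:9][O:8][C@H:5]1c1ccccc1Cl`.

Now I read the drawings. The partner in each is the diene `[CH2:9]=[CH:3]/[CH:4]=[CH:2]/F`, with fluorine on C2. Two bonds form: C2-C5 and C9-O8. C5-O8 drops to a single bond. C2-C4 and C3-C9 drop to single bonds as well. C4-C3 rises to a double bond. The product ring holds six atoms: C5, C2, C4, C3, C9 and O8.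

Where is the change? The aryl ring stands on C5 itself, an atom that gains a bond. The methoxy group or the chlorine stands on the ring carbon beside the point of attachment. That much I can place. What does the swap do to the barrier? What does it do at the transition state? Where does each step end?

I start with the barrier, and I need energies for that. Here the level is ωB97M-V/def2-TZVP//B3LYP-D3(BJ)/def2-SVP in the gas phase, energies are told in electronic energy and a barrier is measured from the separated molecules, save where something else is named. For the methoxy aldehyde the calculation comes to a barrier of 28.6 kcal/mol in electronic energy above the separated molecules at ωB97M-V/def2-TZVP//B3LYP-D3(BJ)/def2-SVP in the gas phase for the 2-methoxyphenyl member. The chloro aldehyde has a barrier of 27.6 kcal/mol in electronic energy above the separated molecules at ωB97M-V/def2-TZVP//B3LYP-D3(BJ)/def2-SVP in the gas phase for the 2-chlorophenyl member. Now the direct comparison: the barrier in electronic energy above the separated molecules at ωB97M-V/def2-TZVP//B3LYP-D3(BJ)/def2-SVP in the gas phase of the 2-methoxyphenyl member lies 1.1 kcal/mol above that of the 2-chlorophenyl member.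

On to the transition states. I take each in turn. The 2-methoxyphenyl one has its reacting atoms in a ring of six atoms, exo. The 2-chlorophenyl one has a ring of six atoms, exo. The charges are IAO charges and the bond orders are of Wiberg's kind, in the IAO basis, at B3LYP-D3(BJ)/def2-SVP.

C2-C5 ends on the changed carbon, and I ask about that bond now, then about C9-O8. How do the two stand in the methoxy member? At the transition state of the 2-methoxyphenyl member, C9-O8 and C2-C5 are about equally far along. And with chlorine on the ring? At the transition state of the 2-chlorophenyl member, C9-O8 and C2-C5 are about equally far along. Where on the path does the saddle point fall? The transition state is central in both members.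

Next I set the two members side by side, bond by bond and atom by atom, with C5 in view. The two members are about the same in the share of its change in bond order that C2-C5 has made, the share of its change in bond order that C9-O8 has made, the charge on C2, the charge on C9, the charge on C5 and the charge on O8, all at the transition state.

Now the far end of the path. What does each step release? The reaction energy in electronic energy between the separate, relaxed molecules of the two sides at ωB97M-V/def2-TZVP//B3LYP-D3(BJ)/def2-SVP in the gas phase for the 2-chlorophenyl member, -25.3 kcal/mol, is lower than that for the 2-methoxyphenyl member, -24.1 kcal/mol.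

And the two barriers at the level of the geometries? The barrier in electronic energy above the separated molecules at B3LYP-D3(BJ)/def2-SVP in the gas phase for the 2-chlorophenyl member, 21.6 kcal/mol, and that for the 2-methoxyphenyl member, 22.6 kcal/mol, are about the same.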